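Look at `C[C:7](=[O:5])[c:6]1sc[cH:10][c:8]1-[c:2]1[cH:1]ncc(Cl)[c:4]1[N:3]1CCC2(CCNC2=O)CC1`, molecule A, and start at the far end, where a five-membered lactam ring shares one carbon with a six-membered piperidine ring. The piperidine nitrogen, N3, is bonded to C4 of a six-membered pyridine ring, which also carries chlorine on the carbon beside C4. From C4 step to C2, and C8-C2 is the bond you asked about. C8 sits in a five-membered thiophene ring, and that ring holds an acetyl group, with C7 bonded to O5. Now take `COc1cc(C([c:14]2cn(-c3cccc(N)c3)[cH:17][c:12]2-[c:11]2[cH:13]ccc[c:16]2[N+:21]([O-])=[O:18])=[O:20])cc(OC)c1OC`, molecule B, and begin at the benzene ring with its methoxy groups. A ketone carbon, bonded to O20, links that ring to C14 of a five-membered pyrrole ring, and the pyrrole nitrogen holds a benzene ring with an amino group. From C14 step to C12, and C12-C11 leads into a benzene ring carrying a nitro group. You asked what it costs to swing these rings past each other. Each shows a biaryl-type turn through the plane. At both axes a five-membered ring meets a six-membered ring, while the rings themselves differ: thiophene against pyrrole, pyridine against benzene. The origin of both geometries and energies is OrbMol v2, which is a neural network potential. Read the flanks first. Around C8-C2 of molecule A, C4 bears a nitrogen substituent, C1 bears a hydrogen, C6 bears an acyl carbon and C10 bears a hydrogen. Of the four atoms beside the axis of molecule B, C14 bears an acyl carbon, C17 bears a hydrogen, C16 bears a nitro group and C13 bears a hydrogen. Now follow the first turn from start to end. At the saddle point C6 of molecule A faces C1 and C10 faces C4. The twist of one ring against the other of molecule A goes from about 70° before the turn to 3° at the transition state and to about 70° after the turn. Where C6 of molecule A passes C1, O5···H1 closes to 2.18 Å in the transition structure. The neighbouring bonds join in: C7-C6 of molecule A turns as well on the way, and C4-N3 of molecule A turns as well on the way. The second turn runs on the same plan. Going through the plane brings C14 of molecule B past C13 and C17 past C16. The angle between the two ring planes of molecule B moves from about 60° through 3° at the transition state to about 55°. The dihedral angle C14-C12-C11-C16 of molecule B measures 175° at the saddle. C12-C11 of molecule B goes from 1.48 Å before the turn to 1.48 Å at the saddle and to 1.47 Å after the turn. Where C14 of molecule B passes C13, the nearest approach is O20···H13 at 2.10 Å. At the saddle point, where C17 of molecule B meets C16, H17···N21 is down to 2.28 Å. At the transition state the angle C17-C12-C11 of molecule B comes to 126°; it is 124° before the turn and 125° after the turn. The group joined through C16-N21 of molecule B turns as well. Gas-phase electronic energy is meant, counted from the starting minimum. The two paths ask for a climb of 16.0 kcal/mol to the saddle point for molecule A and a climb of 6.2 kcal/mol to the saddle point for molecule B. Each barrier comes from one starting conformer only. The end points come next. End minus start of molecule A is 0.2 kcal/mol, too little to call one the lower. The second minimum of molecule B sits 1.0 kcal/mol above the first. That leaves a barrier of 5.2 kcal/mol for the way back of molecule B. From molecule B to molecule A the barrier goes up by 9.8 kcal/mol. Keep the whole of each drawing in view when you read that gap. The molecules differ in more than the groups next to the axis. Every figure here comes from the same calculation. The potential was trained to match ωB97M-V/def2-TZVPD. One last point concerns the route itself. A single saddle point was computed in each molecule, and others may exist.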